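For the step `[BH3-:5][NH3+:4].Brc1ccc([N:3]=[CH2:6])cc1>>[BH2:5][NH2:4].Brc1ccc([NH:3][CH3:6])cc1`, how far along its path does the saddle point lie, and where does that place the step among those of its class?

The bonds to be made are H4-N3 and H5-C6, and the bonds to be broken are H4-N4 and B5-H5. As drawn, from left to right, this step is a transfer of two hydrogens from an amine borane to an imine.

The amine borane `[BH3-:5][NH3+:4]` is the partner that gives up the two hydrogens. Its boron, B5, carries three hydrogens, H5 among them, and a formal negative charge. Its nitrogen, N4, carries three hydrogens, H4 among them, and a formal positive charge. A single bond joins B5 to N4, and neither atom bears any group other than these hydrogens.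

The imine `[CH2:6]=[N:3]c1ccc(Br)cc1` is the partner that takes them up. Its carbon, C6, is a methylene end: two hydrogens and a double bond to N3. Its nitrogen, N3, carries no hydrogen. N3 bears a para-bromophenyl group, attached through a ring carbon, with the bromine on the ring position opposite that carbon. The aryl group therefore stands on the nitrogen end of the imine, and the carbon end bears hydrogens alone.

Now the account of the step. H4 passes from N4 to N3, so it goes from one nitrogen to another. H5 passes from B5 to C6, so it goes from boron to carbon. Each partner thus contributes two reacting atoms to the other's hydrogens, and all four bond changes belong to the same step as drawn.

On the imine side, C6-N3 drops to a single bond. This gives `[CH3:6][NH:3]c1ccc(Br)cc1`, in which C6 is the carbon of a methyl group and N3 is an amine nitrogen bearing the former H4, that methyl group and the para-bromophenyl group. The aryl ring and its bromine are drawn alike on both sides.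

On the other side stands `[BH2:5][NH2:4]`, with two hydrogens on B5 and two on N4. B5 and N4 remain joined to each other, and the formal charges of the amine borane are gone from the drawing.

At B3LYP-D3(BJ)/def2-SVP in the gas phase: electronic energies, counted from the complex of the two partners; a bond's progress is the share made of its change in Wiberg bond order between the path's two ends. 13.0 kcal/mol is the barrier, -29.7 kcal/mol the reaction energy. The saddle point in numbers: H4-N3 1.46 Å (bond order 0.30), H5-C6 1.40 Å (bond order 0.43), H4-N4 1.16 Å (bond order 0.59) and B5-H5 1.39 Å (bond order 0.51). At the saddle point the four forming and breaking bonds have come 36% of their way on the mean; its class, 82 steps computed alike, has a median of 38%, with eight of ten from 35% to 40%: this step lies at the lower edge of that span, within a point of its end. Of these steps the half with a reaction energy of -20.6 kcal/mol or under has its saddle points at a median of 38%, the other half at 38%: within a point of each other: in this class the two halves do not part; this step is of the more downhill half. Its class beside two others computed alike, in the order of their median reaction energies; each gives that median and the median of how far the bonds have come at the saddle points: a Curtius rearrangement, 223 steps: -47.6 kcal/mol, 34%; this step's class, 82 steps: -20.6 kcal/mol, 38%; a four-electron ring opening of a 1-azetine, 354 steps: -6.3 kcal/mol, 47%. Within 3 points of the median of this step's class: there lie eight of ten or more of its steps, and so much a next step of the class has to allow for. At the more reliable ωB97M-V/def2-TZVP the median reaction energy for the Curtius rearrangement would be about -56 kcal/mol in place of -47.6 kcal/mol.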